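At the reactant end of the path the molecule is `CCO[C@@H:6]([O:3][CH:4]=[CH2:2])[CH:5]=[CH2:9]`, with every bond still as drawn. C6 is the crowded centre of the drawing: it carries the ethoxy group, the vinyl group made of C5 and C9, and O3, which in turn holds the second vinyl group made of C4 and C2. The product is `CCO/[CH:6]=[CH:5]\[CH2:9][CH2:2][CH:4]=[O:3]`, an open chain with an aldehyde at one end and an enol ether at the other.

Reading one drawing against the other gives the list of changes. C2-C9 forms, joining the two methylene ends. O3-C6 breaks, and the oxygen leaves the carbon that held it. C4-O3 rises to a double bond and becomes the aldehyde carbonyl. C6-C5 rises to a double bond and becomes the enol ether. C2-C4 drops to a single bond, and C5-C9 drops to a single bond as well. The six reacting atoms form a ring of six at the transition state, and the calculation finds it in the boat shape.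

That leaves several things open. Do the carbon-oxygen bond and the new carbon-carbon bond change side by side, or one after the other? Where on the path does the transition state lie? How high is the climb?

Two conventions are needed for the walk. For the energies, barriers are counted from the minimum at the reactant end of the path; unless something else is named they are given in electronic energy, in the gas phase, at B3LYP-D3(BJ)/def2-SVP. For the bonds, by bond order is meant the Wiberg bond order in the IAO basis, by charge the IAO charge.

The place to begin looking is the very start of the stretch, with an eye on the gap between the two methylene carbons and on the bond from oxygen to the acetal carbon. There, 1% into the stretch of the path in which the bonds change, the electronic energy at B3LYP-D3(BJ)/def2-SVP in the gas phase stands at 10.7 kcal/mol above the minimum at the reactant end of the path; C2-C9 is 2.89 Å long (bond order 0.02), O3-C6 is 1.51 Å long (0.83).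

The next thing to watch is the same pair of contacts in the middle of the stretch, where both can be compared directly: how long is each, and how much bond order does each carry? In the computed path, 50% into that stretch the energy stands at 24.0 kcal/mol; C2-C9 is 2.44 Å long (bond order 0.33), O3-C6 is 2.16 Å long (0.21).

This point is close to the top, and the position of the top itself can be stated: the transition state lies at 43% of the stretch of the path in which the bonds change. In the saddle-point structure, at the transition state, C2-C9 is less advanced than O3-C6.

Now the height. The path's own top gives a barrier of 24.4 kcal/mol in electronic energy above the minimum at the reactant end of the path at B3LYP-D3(BJ)/def2-SVP in the gas phase. A single-point energy on the same geometries yields a barrier of 31.3 kcal/mol in electronic energy above the minimum at the reactant end of the path at ωB97M-V/def2-TZVP//B3LYP-D3(BJ)/def2-SVP in the gas phase.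

What remains is the question of sequence for the bond that breaks and the bond that forms, and here the answer is plain: along the path O3-C6 changes before C2-C9.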